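`CC(=O)OC[C:9]1(COC(C)=O)[N:5]=[N:7][CH2:2][S:4]1`

C2-N7 and N5-C9 are the bonds to watch in this drawing: `CC(=O)OC[C:9]1(COC(C)=O)[N:5]=[N:7][CH2:2][S:4]1>>CC(=O)OC[C-:9](COC(C)=O)[S+:4]=[CH2:2].[N:5]#[N:7]`.

The step drawn here, read from left to right, is a loss of dinitrogen from a 2,5-dihydro-1,3,4-thiadiazole to a reactive thiocarbonyl ylide, which goes on to a thiirane in the Barton-Kellogg olefination.

What is the molecule on the left? It is `CC(=O)OC[C:9]1(COC(C)=O)[N:5]=[N:7][CH2:2][S:4]1`, a single five-membered ring closed by C9, N5, N7, C2 and S4, in that order. N5 and N7 are joined by a double bond, C2 is a methylene carbon between N7 and S4, and C9 is the ring carbon between S4 and N5.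

What stands on the right? There are two separate molecules. One is dinitrogen, `[N:5]#[N:7]`, with a triple bond between N5 and N7 and nothing else attached. The other is the open-chain ylide `[CH2:2]=[S+:4][C-:9](COC(C)=O)COC(C)=O`. Its C2 is a terminal methylene carbon with a double bond to S4, its S4 bears a formal positive charge and a single bond to C9, and its C9 bears a formal negative charge.

Which bonds are gone, and which are new? C2-N7 breaks, and N5-C9 breaks. The ring is open on the right, and no bond joins a pair of atoms that were apart on the left. N7-N5 rises to a triple bond. C2-S4 rises to a double bond.

What sits at the reacting atoms? C9 bears no hydrogen. It carries two identical arms, each a methylene group whose oxygen bears an acetyl group. C2 bears two hydrogens, and S4 has no substituent beyond C2 and C9.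

The comparison is of electronic energies in the gas phase; the two levels differ in how the energy is computed, not in the structures: the geometries are those of B3LYP-D3(BJ)/def2-SVP; reaction energies are differences between the separate, relaxed molecules of the two sides.

For this step the calculation gives a reaction energy of 10.6 kcal/mol at B3LYP-D3(BJ)/def2-SVP and of 0.2 kcal/mol at B3LYP-D3(BJ)/def2-TZVP; that is a shift of -10.4 kcal/mol.

For this class (36 counted steps), the shift has a median of -9.9 kcal/mol, eight of ten from -11.4 kcal/mol to -9.3 kcal/mol; this step is among those counted and lies inside that span.

Given a further step of the class, take 9.9 kcal/mol off the value at B3LYP-D3(BJ)/def2-SVP, and the result estimates that step's reaction energy at B3LYP-D3(BJ)/def2-TZVP, usually to within 1.5 kcal/mol (how far that span reaches from its median); it is the shift's spread that the margin measures: how near either level comes to the true value is another matter.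

On this step: 10.6 kcal/mol less 9.9 kcal/mol gives 0.7 kcal/mol, where B3LYP-D3(BJ)/def2-TZVP gives 0.2 kcal/mol, 0.5 kcal/mol away, inside the margin; the rule aside, 10.4 kcal/mol separates the value at B3LYP-D3(BJ)/def2-SVP from the value at B3LYP-D3(BJ)/def2-TZVP.

How often such an estimate holds was counted on some computed cases of the class; for further cases it may hold less often.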